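`C[C:8]#[N+:7][CH2-:6].C[Si](C)(C)[C:4]#[CH:5]>>C[Si](C)(C)[C:4]1=[CH:5][C:8](C)=[N:7][CH2:6]1`

`C[C:8]#[N+:7][CH2-:6].CS[C:4]#[CH:5]>>CS[C:4]1=[CH:5][C:8](C)=[N:7][CH2:6]1`

As drawn, from left to right, either reaction is a 1,3-dipolar cycloaddition of a nitrile ylide to an alkyne.

The two reactions differ at a single position: the trimethylsilyl member has a trimethylsilyl group on C4 of the alkyne, bound through silicon, and the methylthio member has a methylthio group there, bound through sulfur. That group stands directly on a reacting atom: C4 is one of the four carbons that gain a bond. The other partner is the same nitrile ylide in both members. A methyl group sits on C8, C8 is triply bonded to the positively charged N7, and N7 is singly bonded to C6, a methylene carbon with a formal negative charge. Each alkyne is terminal: C5 carries a hydrogen and is triply bonded to C4. In both reactions two bonds form, C8-C5 and C6-C4, and none is drawn as breaking. C5-C4 is drawn as a triple bond in the alkyne and as a double bond in the product. The carbon-nitrogen triple bond of the ylide appears as a double bond in the ring, and the formal charges are gone. Each product is a neutral five-membered ring made up of C4, C5, C8, N7 and C6, in which C6 remains a methylene carbon.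

The zero of both barriers is the separated molecules; no structure is optimised anew for either level: the geometries are those of B3LYP-D3(BJ)/def2-SVP; electronic energy and the gas phase apply to every barrier here; gaps of 1.0 kcal/mol or less are left uncalled. The trimethylsilyl member comes to a barrier of 6.3 kcal/mol at M06-2X/def2-TZVP, the methylthio member to one of 4.9 kcal/mol: the methylthio member has the lower barrier, by 1.4 kcal/mol. At ωB97M-V/def2-TZVP the calculation gives 6.2 kcal/mol for the trimethylsilyl member and 4.8 kcal/mol for the methylthio member: the methylthio member has the lower barrier, by 1.4 kcal/mol. Set against M06-2X/def2-TZVP, ωB97M-V/def2-TZVP moves the trimethylsilyl member's barrier by -0.1 kcal/mol and the methylthio member's by -0.1 kcal/mol; the gap, the methylthio member's barrier less the trimethylsilyl member's, stays at -1.4 kcal/mol: unchanged to the tenth. For the 327 pairs counted in this class, which 302 reactions make up, a gap moves by 0.2 kcal/mol in the median where a barrier moves by 0.4 kcal/mol (sizes alone), and by 0.3 kcal/mol or less in eight pairs of ten; where the gap is called at M06-2X/def2-TZVP, in 203 pairs, the order holds at ωB97M-V/def2-TZVP in 195, turns in none and is too close to call in 8; this pair is among those counted. Where a further pair of the class comes in, take the gap at M06-2X/def2-TZVP as the estimate of the gap at ωB97M-V/def2-TZVP, usually to within 0.3 kcal/mol; the barriers themselves move at least twice as far: 0.4 kcal/mol in the median against 0.2 kcal/mol; what is counted is what the change of level does to a pair's gap, not the error of either level. For this pair the gap's move is 0.0 kcal/mol: within the 0.3 kcal/mol that covers eight cases of ten; the methylthio member has the lower barrier at M06-2X/def2-TZVP and at ωB97M-V/def2-TZVP alike: the order holds.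

How often such an estimate holds was counted on some computed cases of the class; for further cases it may hold less often.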